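In `[OH+]=C([CH:6]=[CH2:7])/[C:2](F)=[CH:1]/C(F)(F)F>>OC1=[C:2](F)[C@H:1](C(F)(F)F)[CH2:7][CH+:6]1`, fluorine sits on C2 and a trifluoromethyl group on C1, and both of these substituents stand on one arm of the cation, while the other arm, C6 and C7, carries hydrogen alone. As drawn, from left to right, this step is a Nazarov cyclisation. The reactant is a ketone protonated on oxygen, with the positive charge drawn on that oxygen. The carbon bearing the oxygen joins two alkenyl arms. On one side stands C6, a vinyl carbon whose partner C7 is a terminal methylene end. On the other side stands C2, which bears the fluorine and is doubly bonded to C1; C1 bears one hydrogen and the trifluoromethyl group. C7 and C1 are the two ends of a chain of five carbons: C7, C6, the oxygen-bearing carbon, C2 and C1. In the step, the C7-C1 bond forms. C7-C6 drops to a single bond, and C2-C1 drops to a single bond. The product is a ring of five carbons, closed by that new bond. C1 now bears hydrogen, the trifluoromethyl group and C7, and it is drawn as a stereocentre; C7 is a ring methylene. The oxygen is now a neutral hydroxyl group, and its carbon has a double bond to C2, which keeps its fluorine. The positive charge is drawn on C6, which bears one hydrogen and stands next to the hydroxyl-bearing carbon. Geometries from B3LYP-D3(BJ)/def2-SVP; on them electronic energies in the gas phase, barriers from the reactant at its lowest located minimum. The barrier of this step: 21.5 kcal/mol at B3LYP/def2-SVP; 19.7 kcal/mol at B3LYP-D3(BJ)/def2-SVP; the move, -1.8 kcal/mol. For that change the class's median is -1.5 kcal/mol over 130 steps computed alike; eight of ten lie between -2.3 kcal/mol and -0.6 kcal/mol; this step lies inside that span. For a next step of this class computed alike: add the class's median to the barrier at B3LYP/def2-SVP and allow for 0.9 kcal/mol: in eight of ten or more of these steps the sum lay that near the barrier at B3LYP-D3(BJ)/def2-SVP. For this step too the sum came within the allowance: 20.0 kcal/mol, 0.3 kcal/mol from its barrier at B3LYP-D3(BJ)/def2-SVP; without the median added the miss is 1.8 kcal/mol; this step is one of the 130 steps counted.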